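`O=[C:1]1N[CH:2](O)[C:9](=O)[N:7]1O`

The bonds at stake are these. C2-C1 forms. C2-C9 breaks, and N7-C1 breaks as well. The reaction, with labels on the reacting atoms, is `O=[C:1]1N[CH:2](O)[C:9](=O)[N:7]1O>>O=[C:1]1N[CH:2]1O.O=[C:9]=[N:7]O`.

What do the drawn structures say? The reactant `O=[C:1]1N[CH:2](O)[C:9](=O)[N:7]1O` is a ring of five atoms. Going round it, C1 is joined to an unlabelled nitrogen, that nitrogen to C2, C2 to C9, C9 to N7, and N7 back to C1. C1 and C9 each carry a carbonyl oxygen, while C2 and N7 each carry a hydroxyl group. In the reactant C1 and C2 are linked only indirectly, through the nitrogen between them and through N7 and C9.

What is left when the two ring bonds are gone? C9 and N7 stay joined and leave as `O=[C:9]=[N:7]O`, in which C9 is drawn with a double bond to its oxygen and another to N7. C1, C2 and the nitrogen between them remain as `O=[C:1]1N[CH:2]1O`, a ring of three atoms closed by the new bond. The reacting atoms C1, C2, C9 and N7 form a ring of four atoms at the transition state.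

Three questions are open. Do the three bonds change as one, or in a sequence? Where on the path does the transition state lie? How high is the barrier?

Two conventions are needed for the walk along the path. For the energies, barriers are counted from the minimum at the reactant end of the path; unless something else is named they are given in electronic energy, in the gas phase, at B3LYP-D3(BJ)/def2-SVP. For the bonds, the bond orders are of Wiberg's kind, in the IAO basis.

Where do the atoms stand at the reactant end of the stretch? The things to look at are the gap between the two carbons that are to be joined and the two ring bonds that are to open. In the optimised path, at 1% of the stretch of the path in which the bonds change the electronic energy at B3LYP-D3(BJ)/def2-SVP in the gas phase is 49.1 kcal/mol above the minimum at the reactant end of the path, with C2-C1 at 2.10 Å (bond order 0.03), C2-C9 at 1.69 Å (0.81), N7-C1 at 1.44 Å (0.94).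

The next thing to watch is the same trio of bonds in the middle of the stretch. In the computed path, at 50% of that stretch the energy is 107.7 kcal/mol, with C2-C1 at 1.84 Å (bond order 0.34), C2-C9 at 2.46 Å (0.25), N7-C1 at 1.48 Å (0.82).

Does the sequence of the three bonds have a definite answer? Between the two bonds at C2, along the path C2-C1 lags behind C2-C9. Between the new bond and the other ring bond, along the path N7-C1 lags behind C2-C1.

Where is the top of the path? According to the calculation, the transition state comes at 62% of the stretch of the path in which the bonds change.

How high is that top? The path's own level yields a barrier in electronic energy above the minimum at the reactant end of the path at B3LYP-D3(BJ)/def2-SVP in the gas phase that comes to 113.7 kcal/mol. A second energy evaluation on the same geometries returns a barrier in electronic energy above the minimum at the reactant end of the path at ωB97M-V/def2-TZVP//B3LYP-D3(BJ)/def2-SVP in the gas phase that comes to 114.9 kcal/mol.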